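Look at the two molecules on the board, `[N-:6]=[N+:8]=[CH:4][C:5](=O)[CH2:9]C1OCCO1` and `[N-:6]=[N+:8]=[CH:4][C:5](=[O:7])[CH2:9]Br`. Both have a diazo carbon, C4, joined to a carbonyl carbon, C5, and C5 carries a methylene carbon, C9. What differs? One molecule has a cyclic acetal group on C9, and the other has a bromine atom there. Everything else is identical.

Now read the reaction, `O=[C:5]([CH:4]=[N+:8]=[N-:6])[CH2:9]C1OCCO1>>[N:6]#[N:8].O=[C:5]=[CH:4][CH2:9]C1OCCO1`. C9-C5 breaks, C9-C4 forms and C4-N8 breaks, and nitrogen leaves as `N#N`. Where does the change sit, then? Right on C9, an atom that loses one bond and gains another.

What can be expected from the structures alone? The forecaster pictured C9 bridging C5 and C4 at the transition state. It reasoned that a group pulling electron density out of C9 would make that bridging more costly. Bromine on C9 was thought to pull strongly. The forecaster argued that the acetal oxygens of the ring would sit one bond farther from C9 and would pull less on it. The forecaster concluded that the acetal member should have the lower barrier, and it guessed a gap between the two.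

What follows is electronic energy at ωB97M-V/def2-TZVP on geometries from B3LYP-D3(BJ)/def2-SVP in the gas phase wherever nothing else is named, with each barrier counted from the reactant at its lowest located minimum. On the order of the pair, the blind forecast that the 1,3-dioxolan-2-yl member would have the lower barrier holds: the barrier in electronic energy above the reactant at its lowest located minimum at ωB97M-V/def2-TZVP//B3LYP-D3(BJ)/def2-SVP in the gas phase for the bromo member, 36.3 kcal/mol, is higher than that for the 1,3-dioxolan-2-yl member, 32.4 kcal/mol. The blind forecast of 2.5 kcal/mol for the gap by which the 1,3-dioxolan-2-yl member would lie below the other, both barriers taken in electronic energy above the reactant at its lowest located minimum at ωB97M-V/def2-TZVP//B3LYP-D3(BJ)/def2-SVP in the gas phase, came out 1.4 kcal/mol too small, which counts as a hit. What does the swap on C9 do to the barrier? The barrier in electronic energy above the reactant at its lowest located minimum at ωB97M-V/def2-TZVP//B3LYP-D3(BJ)/def2-SVP in the gas phase of the bromo member lies 3.9 kcal/mol above that of the 1,3-dioxolan-2-yl member.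

Now open up the two transition states. The bond orders are of Wiberg's kind, in the IAO basis and the charges are IAO charges, at B3LYP-D3(BJ)/def2-SVP. Where do they stand along the path? The transition state is central in both members.

Which bonds come up now? The group sits on C9, and C9 is an end of both C9-C5 and C9-C4. Take that pair in the bromo member: at the transition state of the bromo member, C9-C5 and C9-C4 are about equally far along. And C4-N8, the bond to the leaving nitrogen? At the transition state of the bromo member, C9-C4 is less advanced than C4-N8, and C4-N8 is further along than C9-C5 at the transition state of the bromo member. Now turn to the other member and ask about C4-N8 there: C4-N8 is further along than C9-C4 at the transition state of the 1,3-dioxolan-2-yl member, and at the transition state of the 1,3-dioxolan-2-yl member, C4-N8 is further along than C9-C5.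

You can also lay the two transition states side by side as wholes. The two members are about the same in the mean share of their change in bond order that the three forming and breaking bonds have made, the charge on C5, the charge on C4, the charge on N8 and the synchronicity, all at the transition state. One atom is left, the one carrying the change. The charge on C9 at the transition state of the bromo member, -0.31 e, is more negative than that at the transition state of the 1,3-dioxolan-2-yl member, -0.27 e.

And where does the step end? Each member ends with nitrogen gone, in `O=C=CCC1OCCO1` and `O=C=CCBr`. The reaction energy in electronic energy between the separate, relaxed molecules of the two sides at ωB97M-V/def2-TZVP//B3LYP-D3(BJ)/def2-SVP in the gas phase for the 1,3-dioxolan-2-yl member, -35.3 kcal/mol, and that for the bromo member, -34.8 kcal/mol, are about the same.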